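The bonds to make and break carry their atom labels in `C[C:3](C)=[N+:6]=[N-:8].COC[C:7]#[N:4]>>COC[C:7]1=[N:4][N:8]=[N:6][C:3]1(C)C`. The step drawn here, read from left to right, is a 1,3-dipolar cycloaddition of a diazo compound to a cyano group. The diazo compound `C[C:3](C)=[N+:6]=[N-:8]` brings C3, a carbon that bears two methyl groups and is double-bonded to N6. N6 carries the formal positive charge, and N8, at the end of the chain, carries the formal negative charge. The nitrile `COC[C:7]#[N:4]` brings C7 and N4, joined by a triple bond, with C7 bearing a methoxymethyl group, a methylene linked to a methoxy oxygen. C3-C7 forms between the two carbons, and N8-N4 forms between the two nitrogen ends. C3-N6 drops to a single bond. C7-N4 gives up one of its three bonds and remains a double bond. What is new in the product is a ring of five atoms, two carbons and three nitrogens, with no formal charge left on it. C3 is now a saturated ring carbon that holds both methyl groups, and C7 a ring carbon that holds the methoxymethyl group. The geometries come from B3LYP-D3(BJ)/def2-SVP; the barriers, electronic energies in the gas phase, count from the separated molecules. At B3LYP/def2-SVP this step's barrier is 19.9 kcal/mol, at B3LYP-D3(BJ)/def2-SVP 12.9 kcal/mol: a move by -7.0 kcal/mol. In its class 57 steps are computed alike, median move -6.8 kcal/mol; eight of ten moves range from -8.7 kcal/mol to -5.2 kcal/mol: this step lies inside that span. For a next step of this class computed alike, add the class's median to its barrier at B3LYP/def2-SVP and allow 1.9 kcal/mol either way for the barrier at B3LYP-D3(BJ)/def2-SVP: of the steps counted, eight of ten or more bear that out. By themselves this step's two barriers differ by 7.0 kcal/mol; the class's median added gives a sum of 13.1 kcal/mol, 0.2 kcal/mol away: within the allowance. This step is not among the 57 steps counted.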